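`CC(=O)OC[C:9](=[O:4])[CH:10]=[C:6]=[O:5].[CH:3]#[CH:2]>>CC(=O)OC[c:9]1[o:4][cH:3][cH:2][c:6](=[O:5])[cH:10]1`

`c1cncc([C:9]([CH:10]=[C:6]=[O:5])=[O:4])c1.[CH:3]#[CH:2]>>c1cncc(-[c:9]2[cH:10][c:6](=[O:5])[cH:2][cH:3][o:4]2)c1`

As drawn, from left to right, either reaction is a [4+2] cycloaddition of an alpha-oxoketene with an alkyne to a 4H-pyran-4-one.

A single group separates the two structures: on C9 the acetoxymethyl member carries a methylene bearing the ester oxygen of an acetate, and the 3-pyridyl member carries a pyridine ring, bonded through the carbon two bonds from its nitrogen. The rest of the two reactants is identical. Each is an alpha-oxoketene in which the ketone carbon C9 holds O4 and is joined to C10, and C10 is doubly bonded to the ketene carbon C6, which is doubly bonded to O5. The partner in both reactions is acetylene, with C3 and C2 joined by a triple bond. Two bonds form, O4-C3 and C6-C2, and none breaks. In the drawn product O4-C9 drops to a single bond, C10-C6 drops to a single bond, C9-C10 rises to a double bond, and C3-C2, triple in the alkyne, is a double bond of the ring. The changed group stands on C9, an atom that forms no new bond; C9 is directly next to O4, which forms one. The product of each member is a six-membered ring of O4, C3, C2, C6, C10 and C9, a pyranone with O5 as the ketone oxygen on C6 and the changed group on C9.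

For either member a barrier is the height above the separated molecules; at 1.0 kcal/mol or less a gap counts as too close to call; the kind of energy and the medium stay the same throughout: electronic energy, in the gas phase; each structure is the one optimised at B3LYP-D3(BJ)/def2-SVP, whatever the level of its energy.

The acetoxymethyl member's barrier stands at 15.9 kcal/mol and the 3-pyridyl member's at 14.7 kcal/mol at B3LYP-D3(BJ)/def2-SVP; the gap is 1.2 kcal/mol, and the lower barrier is the 3-pyridyl member's.

At ωB97M-V/def2-TZVP the barrier is 22.5 kcal/mol for the acetoxymethyl member and 22.7 kcal/mol for the 3-pyridyl member, a gap of 0.2 kcal/mol: too close to call.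

From B3LYP-D3(BJ)/def2-SVP to ωB97M-V/def2-TZVP the acetoxymethyl member's barrier moves by +6.6 kcal/mol and the 3-pyridyl member's by +8.0 kcal/mol; with its sign, as the 3-pyridyl member's barrier less the acetoxymethyl member's, the gap reads -1.2 kcal/mol and then +0.2 kcal/mol: a move of 1.4 kcal/mol.

Taking the counted pairs of the class together, 299 pairs of 216 reactions, barriers move by 7.6 kcal/mol in the median, gaps by 0.5 kcal/mol, each taken without its sign; in eight of ten pairs the gap moves by 0.9 kcal/mol at most; of the 196 pairs whose gap is called at B3LYP-D3(BJ)/def2-SVP, the order at ωB97M-V/def2-TZVP is the same in 168, the reverse in none and too close to call in 28; the count takes in this pair too.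

Turning to a further pair of the class, the gap at ωB97M-V/def2-TZVP is estimated as the gap at B3LYP-D3(BJ)/def2-SVP, plus or minus 0.9 kcal/mol in eight cases of ten; the barriers themselves move at least twice as far: 7.6 kcal/mol in the median against 0.5 kcal/mol; the 0.9 kcal/mol comes from the spread of the gaps' moves and says nothing of the error of either level.

Worked on this pair: a move of 1.4 kcal/mol, beyond the allowance of 0.9 kcal/mol; and the order that is called at B3LYP-D3(BJ)/def2-SVP cannot be called at ωB97M-V/def2-TZVP.

How often such an estimate holds was counted on some computed cases of the class; for further cases it may hold less often.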